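What can anyone read off the drawing before computing anything? Take the ethyl member as drawn, `CC/[CH:8]=[N+:7](\C)[CH2-:9].C/[CH:2]=[CH:6]\OC(F)(F)F>>CC[C@H:8]1[N:7](C)[CH2:9][C@H:6](OC(F)(F)F)[C@@H:2]1C`. C2 carries a methyl group, C6 a trifluoromethoxy group, N7 a methyl group, and C9 is a bare methylene end. C8 carries the ethyl group. The acetyl member starts from `[CH2-:9]/[N+:7](C)=[CH:8]/C(C)=O`, with an acetyl group on C8 in its place and the same alkene. Two bonds form, C8-C2 and C9-C6, while C2-C6 and N7-C8 each drop to a single bond. The varied group stands on an atom that gains a bond.

What should that one change do? The forecaster pictured the ethyl ylide as an unstabilized dipole with a high-lying occupied frontier orbital. The forecaster expected the acetyl group to lower the energy of the ylide by conjugation into the carbonyl. It reasoned that this would lower the occupied frontier orbital and that C8 would need extra distortion at the transition state. It judged that loss of ylide reactivity would be the main effect. The forecaster concluded that the ethyl member would have the lower barrier, and it guessed a figure for the gap.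

What follows is electronic energy at ωB97M-V/def2-TZVP on geometries from B3LYP-D3(BJ)/def2-SVP in the gas phase, with each barrier counted from the separated molecules, wherever nothing else is named. The blind forecast that the ethyl member would have the lower barrier holds: the barrier in electronic energy above the separated molecules at ωB97M-V/def2-TZVP//B3LYP-D3(BJ)/def2-SVP in the gas phase for the ethyl member, -2.9 kcal/mol, is lower than that for the acetyl member, 5.5 kcal/mol. Concerning the size of the gap, the blind forecast of 3.0 kcal/mol for the gap by which the ethyl member would lie below the other, both barriers taken in electronic energy above the separated molecules at ωB97M-V/def2-TZVP//B3LYP-D3(BJ)/def2-SVP in the gas phase, came out 5.4 kcal/mol too small. Stated from member to member, the barrier in electronic energy above the separated molecules at ωB97M-V/def2-TZVP//B3LYP-D3(BJ)/def2-SVP in the gas phase of the ethyl member lies 8.4 kcal/mol below that of the acetyl member.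

What has to be known next is how the transition states are built. The group stands on C8. The bond to ask about now is C8-C2. C8-C2 at the transition state of the acetyl member, 2.46 Å, is shorter than that bond at the transition state of the ethyl member, 2.56 Å. What of the other end of the dipole? C9-C6 at the transition state of the ethyl member, 2.57 Å, is longer than that bond at the transition state of the acetyl member, 2.24 Å. Inside the acetyl member, C9-C6 at the transition state of the acetyl member, 2.24 Å, is shorter than C8-C2, 2.46 Å. Inside the ethyl member, C8-C2 at the transition state of the ethyl member, 2.56 Å, and C9-C6, 2.57 Å, are about the same.

Lengths alone leave open how far the bonds have come. By bond order is meant the Wiberg bond order in the IAO basis, at B3LYP-D3(BJ)/def2-SVP. The mean share of their change in bond order that the two forming bonds have made at the transition state of the acetyl member, 31%, is larger than that at the transition state of the ethyl member, 15%. The transition state is early in both members. How evenly do the two bonds change? The synchronicity at the transition state of the acetyl member, 0.86, is smaller than that at the transition state of the ethyl member, 1.00. For the ethyl member, C8-C2 and C9-C6 are about equally far along at the transition state of the ethyl member.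

Where does each reaction end? The reaction energy in electronic energy between the separate, relaxed molecules of the two sides at ωB97M-V/def2-TZVP//B3LYP-D3(BJ)/def2-SVP in the gas phase for the acetyl member, -61.3 kcal/mol, is higher than that for the ethyl member, -79.5 kcal/mol. What of the energies from the geometry's own method? The barrier in electronic energy above the separated molecules at B3LYP-D3(BJ)/def2-SVP in the gas phase for the acetyl member, 1.2 kcal/mol, is higher than that for the ethyl member, -5.3 kcal/mol.

Does the barrier go along with the C8-C2 distance at the transition state in this pair?

In this pair the lower barrier in electronic energy above the separated molecules at ωB97M-V/def2-TZVP//B3LYP-D3(BJ)/def2-SVP in the gas phase goes with the longer C8-C2 distance at the transition state.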